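For the step `c1ccc([C:9]2=[CH:11][CH2:4][CH2:13][CH:10]=[CH:5]2)nc1.[CH:8]#[CH:6]>>c1ccc(-[c:9]2[cH:5][cH:10][cH:13][cH:4][cH:11]2)nc1.[CH2:8]=[CH2:6]`, which bonds change, and how high is its barrier?

The bonds to be made are H4-C8 and H13-C6, and the bonds to be broken are H4-C4 and C13-H13. As drawn, from left to right, this step is a transfer of two hydrogens from a cyclohexadiene to an alkyne, drawn as one step. The cyclohexadiene `[CH:10]1=[CH:5][C:9](c2ccccn2)=[CH:11][CH2:4][CH2:13]1` is a six-membered carbon ring, running C9, C11, C4, C13, C10, C5, with double bonds C9-C11 and C10-C5 linked through the single bond C5-C9. C4 and C13 are the two neighbouring saturated ring carbons, each a methylene group; H4 leaves from C4 and H13 from C13. C9 carries a pyridine ring, attached through the pyridine carbon next to the nitrogen. The alkyne `[CH:8]#[CH:6]` is acetylene, with C8 and C6 joined by a triple bond. Hydrogen is the only substituent on C4, C13, C8 and C6. The product `[cH:13]1[cH:10][cH:5][c:9](-c2ccccn2)[cH:11][cH:4]1` has a benzene ring in place of the diene ring, with one hydrogen each on C4 and C13. The product `[CH2:8]=[CH2:6]` is ethene: C8-C6 is a double bond, with H4 new on C8 and H13 new on C6.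

Electronic energies in the gas phase, barriers from the separated molecules; both levels on geometries from B3LYP-D3(BJ)/def2-SVP. 22.5 kcal/mol at B3LYP-D3(BJ)/def2-SVP, 26.3 kcal/mol at B3LYP-D3(BJ)/def2-TZVP: this step's barrier moves by +3.8 kcal/mol between the two. In its class the 46 steps computed alike have a median move of +3.8 kcal/mol; eight of ten moves range from +3.4 kcal/mol to +4.2 kcal/mol: this step lies inside that span. The barrier at B3LYP-D3(BJ)/def2-TZVP of a next step computed alike is estimated by its barrier at B3LYP-D3(BJ)/def2-SVP with the class's median added, give or take 0.4 kcal/mol: in eight of ten cases or more a counted step stayed within the allowance. Left as it stands, this step's 22.5 kcal/mol at B3LYP-D3(BJ)/def2-SVP lies 3.8 kcal/mol from its barrier at B3LYP-D3(BJ)/def2-TZVP; once the median is added the distance is 0.0 kcal/mol (the sum: 26.3 kcal/mol): within the allowance. The 46 steps counted include this step. B3LYP-D3(BJ)/def2-TZVP puts this step's barrier too low: on the same geometries ωB97M-V/def2-TZVP gives 33.6 kcal/mol.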